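At the reactant end of the path, before any bond has started to change, the two partners are still intact. The step as drawn runs `COC[C:8](C)=[CH2:10].C[C:4](=[O:6])[O:3][OH:7]>>COC[C@:8]1(C)[CH2:10][O:7]1.C[C:4]([OH:6])=[O:3]`. The step drawn here, read from left to right, is an epoxidation of an alkene by a peracid (the Prilezhaev reaction).

The alkene, `[CH2:10]=[C:8](C)COC`, has its double bond between C8 and C10. C10 is a methylene end, carrying two hydrogens and no other group. C8 carries two carbon groups, a methyl group and a methoxymethyl group, and one methylene group separates the ether oxygen from C8. The peracid, `C[C:4](=[O:6])[O:3][OH:7]`, holds its reacting atoms in one chain: C4 is double-bonded to O6 and single-bonded to O3, O3 is joined to O7, and O7 carries H7. A methyl group completes C4.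

On the alkene side, O7 is transferred to the carbon pair. C10-O7 forms and C8-O7 forms, while C10-C8 drops to a single bond. In the drawn product, the epoxide `COC[C@:8]1(C)[CH2:10][O:7]1`, the atoms C8, C10 and O7 make up a three-membered ring. C8 is drawn there as a stereocentre, still bearing its methyl and methoxymethyl groups, and C10 is the methylene of the ring.

On the peracid side, O7-O3 breaks and O7-H7 breaks. H7-O6 is a new bond, C4-O6 drops to a single bond, and O3-C4 rises to a double bond. The two oxygens on C4 thereby exchange roles: O6, the carbonyl oxygen of the peracid, is the hydroxyl oxygen of `C[C:4](=[O:3])[OH:6]`, and O3, the inner peroxide oxygen, is its carbonyl oxygen.

Counted over the whole step, three bonds form and two break, and three further bonds change their order. The methyl group on C4 and the two carbon groups on C8 stand outside this list. The two drawn ends fix the list of changes, and the path that joins them was followed from the saddle point down to both ends.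

Counted from the complex of the two partners, the energies are electronic, at B3LYP-D3(BJ)/def2-SVP in the gas phase; how far a bond has come is measured by the share made of its change in Wiberg bond order from end to end of the path. The barrier comes to 17.2 kcal/mol, the reaction energy to -56.9 kcal/mol. The saddle point in numbers: C10-O7 2.08 Å (bond order 0.32), C8-O7 2.13 Å (bond order 0.25), H7-O6 1.61 Å (bond order 0.16), O7-H7 1.01 Å (bond order 0.70) and O7-O3 1.83 Å (bond order 0.52). The 120 steps of its class, computed alike, have a median of 28% for how far the several forming and breaking bonds have come at the saddle point, and eight of ten lie between 23% and 32%; here it is 27% on the mean: this step lies inside that span. Up to a reaction energy of -52.6 kcal/mol, their median, these steps make up the more downhill half, with saddle points at a median of 27%; the other half at 29%: in this class the bonds have come less far at the saddle points of the more downhill steps; this step is of the more downhill half. Three classes, computed alike and ordered by their median reaction energies, each with that median and, behind it, the median of how far the bonds have come at its saddle points: this step's own class, 120 steps: -52.6 kcal/mol, 28%; 94 steps of the kind a six-electron ring closure of a dienylketene to a cyclohexa-2,4-dienone: -28.2 kcal/mol, 28%; 45 steps of the kind a loss of dihydrogen from a cyclohexa-1,4-diene to an arene: -3.4 kcal/mol, 47%.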